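The question is which bonds are made and broken in `[CH:9]#[N+:6][S-:7].c1coc([C:2]2=[CH:1]CCC2)c1>>c1coc([C@@:2]23CCC[C@@H:1]2[CH:9]=[N:6][S:7]3)c1`, and what the calculation then gives for this step and for its class.

As drawn, from left to right, this step is a 1,3-dipolar cycloaddition of a nitrile sulfide to an alkene.

Two bonds have to be made, C9-C1 and S7-C2, and none has to be broken. The first molecule on the left is a chain of three atoms: C9, carrying one hydrogen, is triple-bonded to N6, which bears a formal positive charge, and N6 is joined to S7, which bears a formal negative charge. Its partner is a cyclopentene, a five-membered carbon ring with one double bond and a furan ring as its substituent. That double bond joins C1, which carries one hydrogen, to C2, which carries the furan ring through the furan carbon next to the oxygen. On the right stands a single bicyclic molecule, in which two five-membered rings share one edge. C1-C2 drops to a single bond and forms that edge. The second ring runs through C2, C1, C9, N6 and S7, and C9-N6 is a double bond in it. N6 and S7 carry no formal charge here. The neighbours of C2 are S7, C1, a furan carbon and a ring methylene, and those of C1 are C9, C2, a ring methylene and one hydrogen. The product is drawn with a defined configuration at C1 and at C2.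

The comparison is of electronic energies in the gas phase; only the level of the energy changes: the geometries are those of B3LYP-D3(BJ)/def2-SVP; each reaction energy is taken between the separate, relaxed molecules of the two sides. For this step the calculation gives a reaction energy of -43.0 kcal/mol at B3LYP-D3(BJ)/def2-SVP and of -50.7 kcal/mol at ωB97M-V/def2-TZVP: the reaction energy shifts by -7.7 kcal/mol. Over 792 counted steps of this class, the shift has a median of -7.6 kcal/mol, eight of ten from -9.4 kcal/mol to -6.3 kcal/mol; this step is among those counted and lies inside that span. For a further step in this class, the class's rule gives its reaction energy at ωB97M-V/def2-TZVP as the one at B3LYP-D3(BJ)/def2-SVP less 7.6 kcal/mol, allowing 1.8 kcal/mol, that span's farthest reach from its median; such a margin covers the move from one level to the other and says nothing of the error left at the second. This step by the rule: -43.0 kcal/mol less 7.6 kcal/mol comes to -50.6 kcal/mol; the calculation at ωB97M-V/def2-TZVP has -50.7 kcal/mol, a gap of 0.1 kcal/mol, inside the margin.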